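Does the sulfinate let go of its carbon before sulfur has taken hold of the other end of the allyl unit? We put the step on the board: `C[C:8](C)=[CH:5][CH2:3][O:4][S@@:6](=O)c1ccc(F)cc1>>C[C:8](C)([CH:5]=[CH2:3])[S:6](=O)(c1ccc(F)cc1)=[O:4]`. As drawn, from left to right, this step is a [2,3] rearrangement of an allyl sulfinate to an allyl sulfone.

Let us read the left side. O4 joins S6 to the methylene carbon C3, S6 also carries a second oxygen and a fluorophenyl ring, and a double bond links C5 to C8, which bears two methyl groups. Now the right side: C8-S6 forms and C3-O4 breaks. C5-C3 rises to a double bond, C8-C5 drops to a single bond, and O4-S6 rises to a double bond. Sulfur therefore has to bond to the carbon with the two methyl groups. At the transition state the reacting atoms form a ring of five atoms.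

How long are the two bonds at that saddle point? In the optimised structure we find 2.64 Å for C8-S6 and 2.12 Å for C3-O4 at the transition state. For scale, we hold beside these a C3-O4 distance of 1.45 Å at the reactant end of the path and a C8-S6 distance of 1.89 Å at the product end of the path.

How far has each bond come? Here by bond order is meant the Wiberg bond order in the IAO basis, by charge the IAO charge, at B3LYP-D3(BJ)/def2-SVP. In the calculation, C3-O4 has covered 65% of the way to its product bond order at the transition state, while C8-S6 has covered 23% of the way to its product bond order. Along the path C3-O4 changes before C8-S6, and along the path the bonds change in one stage. Where on the path do we stand? The saddle point is central.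

Which atoms take up the charge as the ring reorganises? We read O4 with a charge of -0.57 e at the reactant end of the path and O4 with a charge of -0.76 e at the transition state. Beside them stand S6 with a charge of 1.24 e at the reactant end of the path and S6 with a charge of 1.40 e at the transition state.

What does the passage cost, and where does it end? From here on, the level is M06-2X/def2-TZVP//B3LYP-D3(BJ)/def2-SVP in the gas phase, the energies are given in electronic energy and a barrier is counted from the reactant at its lowest located minimum, unless something else is named. The calculation gives a 35.1 kcal/mol barrier at M06-2X/def2-TZVP//B3LYP-D3(BJ)/def2-SVP in the gas phase, in electronic energy, above the reactant at its lowest located minimum. The step ends with a -9.6 kcal/mol reaction energy at M06-2X/def2-TZVP//B3LYP-D3(BJ)/def2-SVP in the gas phase, in electronic energy, between the reactant and the product, each at its lowest located minimum.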